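`C/[C:2](N=O)=[CH:6]\[NH2:1]`

Let us put the bonds on the board. C2-H6 forms and C6-H6 breaks. That is the whole traffic of atoms: H6 leaves C6 and lands on the carbon next door, C2.

Here is the reactant with its labels, `C/[C:2](N=O)=[CH:6]\[NH2:1]`. C2 carries the methyl group and the nitroso group, and C6 carries H6 and the amino nitrogen N1. C2 and C6 are drawn with a double bond between them. Now the product, `C[CH:2](N=O)[C-:6]=[NH2+:1]`. C2 has four substituents there, the former H6 among them. C6 has no hydrogen any more and is drawn with a negative formal charge, and N1 is drawn with a positive one.

What else do the drawings tell us? C2-C6 drops to a single bond. N1-C6 rises to a double bond. At the saddle point H6, C2 and C6 make up a three-membered ring of reacting atoms, and N1-C6 lies outside that ring.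

We have one set of optimised structures for this step: the saddle point and the minima on both sides of it, all found at B3LYP-D3(BJ)/def2-SVP in the gas phase. Every other level on our board is a single point on those structures. Now we need energies, and our convention for them is this: barriers are counted from the minimum at the reactant end of the path; unless something else is named they are given in electronic energy, in the gas phase, at B3LYP-D3(BJ)/def2-SVP.

How high does H6 have to go to cross from C6 to C2? For the geometry's own level we write down a barrier in electronic energy above the minimum at the reactant end of the path at B3LYP-D3(BJ)/def2-SVP in the gas phase that comes to 73.5 kcal/mol. And where does the path end? The product minimum comes with a reaction energy of 47.6 kcal/mol in electronic energy between the minima at the two ends of the path at B3LYP-D3(BJ)/def2-SVP in the gas phase.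

What does the dispersion term contribute to the climb? Leaving it out, we get a barrier in electronic energy above the minimum at the reactant end of the path at B3LYP/def2-SVP//B3LYP-D3(BJ)/def2-SVP in the gas phase that comes to 73.3 kcal/mol. Put side by side, at B3LYP-D3(BJ)/def2-SVP, in electronic energy, the D3(BJ) dispersion term moves the barrier, counted from the minimum at the reactant end of the path, by 0.2 kcal/mol, which counts as about the same.

Next on the board is the level with the triple-zeta basis set. What does it make of the same saddle point? The single points yield a barrier in electronic energy above the minimum at the reactant end of the path at M06-2X/def2-TZVP//B3LYP-D3(BJ)/def2-SVP in the gas phase that comes to 70.3 kcal/mol. Against our starting number, in electronic energy in the gas phase, the change from B3LYP-D3(BJ)/def2-SVP to M06-2X/def2-TZVP//B3LYP-D3(BJ)/def2-SVP lowers the barrier, counted from the minimum at the reactant end of the path, by 3.2 kcal/mol. For the product end of the path this level has a reaction energy of 42.4 kcal/mol in electronic energy between the minima at the two ends of the path at M06-2X/def2-TZVP//B3LYP-D3(BJ)/def2-SVP in the gas phase.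

One level remains. Here we find a barrier in electronic energy above the minimum at the reactant end of the path at ωB97M-V/def2-TZVP//B3LYP-D3(BJ)/def2-SVP in the gas phase that comes to 68.8 kcal/mol, and beside it a reaction energy of 40.1 kcal/mol in electronic energy between the minima at the two ends of the path at ωB97M-V/def2-TZVP//B3LYP-D3(BJ)/def2-SVP in the gas phase. As for the shift, in electronic energy in the gas phase, the change from B3LYP-D3(BJ)/def2-SVP to ωB97M-V/def2-TZVP//B3LYP-D3(BJ)/def2-SVP lowers the barrier, counted from the minimum at the reactant end of the path, by 4.7 kcal/mol.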